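Which atoms make up the ring in which the bonds change? In `[H]/N=C\[C:7]([O:5][CH:4]=O)=[CH:3]/C>>[H]/N=C\[C:7](=[O:5])[CH:3](C)[CH:4]=O`, C3, C4, O5 and C7 are the reacting atoms, and at the saddle point they form a ring of four atoms. In this step, as in every member of its class, a carbon-carbon bond forms, a carbon-oxygen bond breaks, a carbon-oxygen single bond becomes a double bond and a carbon-carbon double bond becomes a single bond; the members are steps that start from one molecule, all from a public data set and recomputed here. For the class it counts which bonds change and which of them share an atom, nothing else in the molecule; no member has more than 10 non-hydrogen atoms.

What is the reactant? It is an open-chain formate ester. O5 links the formyl carbon C4, which bears a hydrogen and a doubly bonded oxygen, to the alkene carbon C7. C7 is double-bonded to C3 and also bears an imine carbon, which carries a hydrogen and a double bond to a nitrogen with its own hydrogen. C3 carries a methyl group and a hydrogen.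

Which bonds change among the four reacting atoms? C3-C4 forms and C4-O5 breaks. C7-O5 rises to a double bond, and C3-C7 drops to a single bond.

What does the product hold that is new? It has a ketone and an aldehyde in one open chain. C7 is now the ketone carbon, with O5 as its carbonyl oxygen, and C3 now bears the formyl carbon C4 as well as its methyl group and hydrogen.

The two barriers told here count from the minimum at the reactant end of the path; in this class one molecule passes through the saddle point; all at B3LYP-D3(BJ)/def2-SVP, geometries and harmonic frequencies too, as an ideal gas at 298.15 K and 1 atm. To the electronic barrier are added the changes in zero-point energy and thermal enthalpy and the entropy term, which is minus the temperature times the change in entropy. For this step the calculation gives 43.7 kcal/mol in electronic energy and 43.0 kcal/mol in free energy: its correction is -0.7 kcal/mol. 79 steps counted for the class: a median correction of -1.8 kcal/mol, four in five between -3.5 kcal/mol and -0.3 kcal/mol; this step's correction lies inside that range. A margin of 1.7 kcal/mol around the electronic barrier less 1.8 kcal/mol took in at least four in five of these steps: keep it for a further step. Tried on this step: 43.7 kcal/mol with 1.8 kcal/mol taken off comes to 41.9 kcal/mol; the calculation gives 43.0 kcal/mol: 1.1 kcal/mol off, inside the margin.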